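`c1ccc([N-:9][N+:6]#[CH:1])cc1.C[C:3](CO)=[CH2:5]`

I start with the groups. N9 carries a phenyl group and a formal negative charge. N6 stands beside it with a formal positive charge and a triple bond to C1, and C1 bears one hydrogen. On the alkene, C3 carries a methyl group and a hydroxymethyl group, and C5 is a methylene end.

I write the step down: `c1ccc([N-:9][N+:6]#[CH:1])cc1.C[C:3](CO)=[CH2:5]>>C[C@:3]1(CO)[N:9](c2ccccc2)[N:6]=[CH:1][CH2:5]1`. Two bonds form, C1-C5 and N9-C3. C5-C3 drops to a single bond, and C1-N6 drops to a double bond. The product is a five-membered ring. As drawn, from left to right, this step is a 1,3-dipolar cycloaddition of a nitrile imine to an alkene.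

How high is the climb? The forecaster expected a reactive dipole. It reasoned that the alkene should donate only weakly, so charge transfer should bring no strong acceleration. The forecaster thought the two groups on C3 would add some cost as N9 came near.

And the energy of the whole step? The forecaster reasoned that two pi bonds would become two new single bonds. The dipole should lose its charge separation as well. The forecaster thought the five-membered ring would cost little.

Now I need numbers. What follows is electronic energy at ωB97M-V/def2-TZVP on geometries from B3LYP-D3(BJ)/def2-SVP in the gas phase, with each barrier counted from the separated molecules, wherever nothing else is named. The calculation lands on a 2.7 kcal/mol barrier in electronic energy above the separated molecules at ωB97M-V/def2-TZVP//B3LYP-D3(BJ)/def2-SVP in the gas phase. The blind forecast of 14.0 kcal/mol for the barrier in electronic energy above the separated molecules at ωB97M-V/def2-TZVP//B3LYP-D3(BJ)/def2-SVP in the gas phase was 11.3 kcal/mol too high.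

I go through the kinds of energy one at a time. Zero-point energy comes next, and I get a 4.2 kcal/mol barrier in electronic energy with zero-point energy above the separated molecules at ωB97M-V/def2-TZVP//B3LYP-D3(BJ)/def2-SVP in the gas phase. With enthalpy I write down a 3.6 kcal/mol barrier in enthalpy above the separated molecules at ωB97M-V/def2-TZVP//B3LYP-D3(BJ)/def2-SVP in the gas phase. Then free energy: the calculation reaches a 17.1 kcal/mol barrier in free energy (harmonic, 1 atm) above the separated molecules at ωB97M-V/def2-TZVP//B3LYP-D3(BJ)/def2-SVP in the gas phase.

The treatment of low modes after Grimme gives each vibration an entropy between that of a harmonic oscillator and that of a free rotor, closer to the rotor the softer the vibration, while zero-point energy and enthalpy stay harmonic. With it I arrive at a 17.9 kcal/mol barrier in free energy (low modes after Grimme, 1 atm) above the separated molecules at ωB97M-V/def2-TZVP//B3LYP-D3(BJ)/def2-SVP in the gas phase.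

Last comes the standard state. The harmonic treatment gives a 15.2 kcal/mol barrier in free energy (harmonic, 1 M) above the separated molecules at ωB97M-V/def2-TZVP//B3LYP-D3(BJ)/def2-SVP in the gas phase. The Grimme treatment gives a 16.0 kcal/mol barrier in free energy (low modes after Grimme, 1 M) above the separated molecules at ωB97M-V/def2-TZVP//B3LYP-D3(BJ)/def2-SVP in the gas phase.

Where does the count start? Counted from the complex of the two partners the barrier in electronic energy at B3LYP-D3(BJ)/def2-SVP in the gas phase is 11.3 kcal/mol higher than counted from the separated molecules. Keep basis-set superposition in mind: with a double-zeta basis, partners that sit close use each other's basis functions, so the complex and the saddle point both come out a few kcal/mol too low relative to the separated molecules. I take the complex as my zero now. The climb from it comes to a 10.5 kcal/mol barrier in electronic energy above the complex of the two partners at ωB97M-V/def2-TZVP//B3LYP-D3(BJ)/def2-SVP in the gas phase. With the low modes after Grimme I count a 12.0 kcal/mol barrier in free energy (low modes after Grimme, 1 atm) above the complex of the two partners at ωB97M-V/def2-TZVP//B3LYP-D3(BJ)/def2-SVP in the gas phase.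

Where does the step lead? I write down a reaction energy that comes to -70.7 kcal/mol in electronic energy between the separate, relaxed molecules of the two sides at ωB97M-V/def2-TZVP//B3LYP-D3(BJ)/def2-SVP in the gas phase. The blind forecast of -50.0 kcal/mol for the reaction energy in electronic energy between the separate, relaxed molecules of the two sides at ωB97M-V/def2-TZVP//B3LYP-D3(BJ)/def2-SVP in the gas phase was 20.7 kcal/mol too high. The path shows a reaction energy that comes to -59.1 kcal/mol in electronic energy between the minima at the two ends of the path at ωB97M-V/def2-TZVP//B3LYP-D3(BJ)/def2-SVP in the gas phase. I also note a reaction energy that comes to -51.6 kcal/mol in electronic energy between the minima at the two ends of the path at B3LYP-D3(BJ)/def2-SVP in the gas phase.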